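Three bonds have to be made or broken in `C[C:2](C)=[O+:3][O-:1].COC(C[OH:4])OC>>COC(C[O:4][C:2](C)(C)[O:3][OH:1])OC`: C2-O4 and O1-H4 form, and O4-H4 breaks. As drawn, from left to right, this step is a gas-phase addition of the O-H bond of a single water or alcohol molecule across a carbonyl oxide.

The carbonyl oxide `C[C:2](C)=[O+:3][O-:1]` brings a row of three reacting atoms, C2, O3 and O1. C2 is joined to O3 by a double bond, O3 bears the formal positive charge, and the terminal O1 bears the formal negative charge. C2 carries two methyl groups and no hydrogen, so the carbon end of the row has two alkyl substituents and three neighbours in all. The alcohol `COC(C[OH:4])OC` brings O4 and H4 as its hydroxyl group. O4 stands on a methylene carbon, and the next carbon along the chain bears two methoxy groups and one hydrogen. The group on O4 is therefore a primary alkyl group with its two methoxy groups one carbon removed from the oxygen.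

The product `COC(C[O:4][C:2](C)(C)[O:3][OH:1])OC` can now be read atom by atom. At the carbon end, C2-O4 is the new bond, and C2-O3 drops to a single bond. C2 then has four neighbours: the two methyl carbons, O3 and O4. At the oxygen end, H4 has moved from O4 to O1, and O1-H4 is the other new bond. O3 and O1 remain joined to each other by an oxygen-oxygen bond, now a single bond between two neutral oxygens, and the chain ends in a hydroperoxide group. With O4-H4 gone, O4 is an ether oxygen between the methylene carbon and C2. The formal charges of the carbonyl oxide have disappeared, and the product is drawn with none. The two methyl groups, the methylene carbon and the carbon with its two methoxy groups keep all their bonds in the drawing, and they are the groups that sit on or next to the reacting atoms. One molecule results from two, and a single step connects them.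

How far have C2-O4, O1-H4 and O4-H4 come at the saddle point, and where does that place this step among its class?

At B3LYP-D3(BJ)/def2-SVP in the gas phase: electronic energies, counted from the complex of the two partners; a bond's progress is the share made of its change in Wiberg bond order between the path's two ends. This step's barrier is 10.4 kcal/mol and its reaction energy -21.9 kcal/mol. The saddle point in numbers: C2-O4 2.07 Å (bond order 0.30), O1-H4 1.30 Å (bond order 0.38) and O4-H4 1.15 Å (bond order 0.50). There the three forming and breaking bonds have come 32% of their way on the mean; in its class, 79 steps computed alike, the median is 27% and eight of ten lie between 20% and 32%: this step lies at the upper edge of that span, within a point of its end. Halved at the median of their reaction energies, -31.0 kcal/mol, these steps show a median of 23% at the saddle points of the more downhill half and of 29% in the other half: in this class the bonds have come less far at the saddle points of the more downhill steps; this step is of the less downhill half. Three classes, computed alike and ordered by their median reaction energies, each with that median and, behind it, the median of how far the bonds have come at its saddle points: a loss of carbon dioxide from a dioxazolone to an isocyanate (the Lossen type), 259 steps: -46.1 kcal/mol, 45%; this step's class, 79 steps: -31.0 kcal/mol, 27%; a 1,3-borotropic shift of an allylboron compound, 155 steps: +4.5 kcal/mol, 54%. In this step's class the bonds have come within 7 points of the class's median in eight of ten or more of the steps: so much to allow for on a next step of the class; less far the more downhill that next step is.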